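In `C[C:3]([CH:4]=[CH2:6])=[CH2:2].FC[CH:8]=[O:1]>>C[C:3]1=[CH:4][CH2:6][O:1][C@@H:8](CF)[CH2:2]1`, a methyl group sits on C3, and C3 stands next to C2, one of the two reacting ends of the diene. The other reacting end is C6, and both ends are methylene carbons. A fluoromethyl group sits on C8, the carbonyl carbon of the aldehyde, and O1 is its carbonyl oxygen.

Which bonds have to change on the way to the product? Two bonds form, C2-C8 and C6-O1. C8-O1 drops to a single bond, C2-C3 drops to a single bond, C4-C6 drops to a single bond, and C3-C4 rises to a double bond. The product holds a ring of six atoms, with the methyl group on C3 and the fluoromethyl group on C8.

As drawn, from left to right, this step is a hetero-Diels-Alder reaction of a diene with a heterodienophile.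

Where do the structures come from? The saddle point and the minima on both sides were optimised at B3LYP-D3(BJ)/def2-SVP in gas phase. At the saddle point the reacting atoms form a ring of six atoms, and the transition state is endo. Every other level here is a single point on those same geometries.

What, then, does each of the other levels do to the barrier of this step, and in which direction? Unless something else is named, an energy here is an electronic energy at B3LYP-D3(BJ)/def2-SVP in the gas phase and a barrier is counted from the separated molecules.

Take first the level that keeps the functional of the geometry and changes the basis set. With B3LYP-D3(BJ)/def2-SVP as the reference, B3LYP-D3(BJ)/def2-TZVP//B3LYP-D3(BJ)/def2-SVP gives a barrier, counted from the separated molecules, that is 5.0 kcal/mol higher, in electronic energy in the gas phase.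

Next comes the level that keeps the basis set and changes the functional. With B3LYP-D3(BJ)/def2-SVP as the reference, ωB97X-D/def2-SVP//B3LYP-D3(BJ)/def2-SVP gives a barrier, counted from the separated molecules, that is 3.6 kcal/mol higher, in electronic energy in the gas phase.

The remaining level changes both functional and basis set. With B3LYP-D3(BJ)/def2-SVP as the reference, ωB97M-V/def2-TZVP//B3LYP-D3(BJ)/def2-SVP gives a barrier, counted from the separated molecules, that is 6.7 kcal/mol higher, in electronic energy in the gas phase.

How high is the barrier itself at each level? The starting point is the geometry's own level, where the calculation arrives at a barrier of 14.1 kcal/mol at B3LYP-D3(BJ)/def2-SVP in the gas phase, in electronic energy, above the separated molecules. The same saddle point carries a barrier of 19.1 kcal/mol at B3LYP-D3(BJ)/def2-TZVP//B3LYP-D3(BJ)/def2-SVP in the gas phase, in electronic energy, above the separated molecules. Taking the levels in the same order, the next single point yields a barrier of 17.7 kcal/mol at ωB97X-D/def2-SVP//B3LYP-D3(BJ)/def2-SVP in the gas phase, in electronic energy, above the separated molecules. The remaining single point yields a barrier of 20.8 kcal/mol at ωB97M-V/def2-TZVP//B3LYP-D3(BJ)/def2-SVP in the gas phase, in electronic energy, above the separated molecules.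

Now the two ends of the step: how far apart in energy do the reactants and the product lie at each level? From the optimised minima comes a reaction energy of -31.1 kcal/mol at B3LYP-D3(BJ)/def2-SVP in the gas phase, in electronic energy, between the separate, relaxed molecules of the two sides. The single points on those minima yield, in turn, a reaction energy of -23.6 kcal/mol at B3LYP-D3(BJ)/def2-TZVP//B3LYP-D3(BJ)/def2-SVP in the gas phase, in electronic energy, between the separate, relaxed molecules of the two sides. Then stands a reaction energy of -36.4 kcal/mol at ωB97X-D/def2-SVP//B3LYP-D3(BJ)/def2-SVP in the gas phase, in electronic energy, between the separate, relaxed molecules of the two sides. The list closes with a reaction energy of -30.6 kcal/mol at ωB97M-V/def2-TZVP//B3LYP-D3(BJ)/def2-SVP in the gas phase, in electronic energy, between the separate, relaxed molecules of the two sides.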